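Which groups sit on the reacting atoms of `C[SiH:7](C)[CH2:8][C:5](c1ccc(F)cc1)=[O:3]>>C[SiH:7](C)[O:3][C:5](c1ccc(F)cc1)=[CH2:8]`? Si7 carries two methyl groups and one hydrogen, and its remaining bond runs to C8. C8 is a methylene carbon with two hydrogens, and it links Si7 to C5. C5 is the carbonyl carbon of a ketone: it is double-bonded to O3 and also carries a benzene ring with a fluorine in the para position. O3 is bonded to C5 alone. No atom on either side of the reaction bears a formal charge, and the two structures are isomers.

The step drawn here, read from left to right, is a 1,3-shift of a silyl group from carbon to oxygen.

Which bonds change between these atoms? Si7-O3 forms and Si7-C8 breaks. C8-C5 rises to a double bond, and C5-O3 drops to a single bond.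

What stays as it was? Both methyl groups and the hydrogen remain on Si7. The two hydrogens remain on C8. The fluorophenyl ring remains on C5, and no bond inside that ring changes.

What is new in the product, `[CH2:8]=[C:5]([O:3][SiH:7](C)C)c1ccc(F)cc1`? The ketone has become a silyl enol ether. O3 now bridges Si7 and C5, silicon bears oxygen in place of carbon, and C8 is a terminal methylene end joined to C5 by the new double bond.

Barriers from the reactant at its lowest located minimum, in electronic energy, in the gas phase, on geometries optimised at B3LYP-D3(BJ)/def2-SVP.

This step's barrier is 33.1 kcal/mol at B3LYP-D3(BJ)/def2-SVP and 29.5 kcal/mol at ωB97M-V/def2-TZVP: it moves by -3.6 kcal/mol.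

The 118 steps of its class computed alike show -3.5 kcal/mol in the median for that change, eight of ten between -4.1 kcal/mol and -2.7 kcal/mol: this step lies inside that span.

A next step of this class computed alike: its barrier at B3LYP-D3(BJ)/def2-SVP plus the class's median, give or take 0.8 kcal/mol, is what to expect at ωB97M-V/def2-TZVP: it held in eight of ten or more of these steps.

This step's own sum, 29.6 kcal/mol, misses its barrier at ωB97M-V/def2-TZVP by 0.1 kcal/mol: within the allowance; taken as it is, the barrier at B3LYP-D3(BJ)/def2-SVP misses that at ωB97M-V/def2-TZVP by 3.6 kcal/mol; this step is one of the 118 steps counted.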